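A: Start with the ring in `COC(=O)c1ccc([C:10]2=[C:1](C)[C:7](=[O:8])[C:6](=[O:3])[O:5]2)cc1`. It has five atoms: O5, C6, C7, C1 and C10. C6 carries the carbonyl oxygen O3 and is bonded to the ring oxygen O5. C7 carries the carbonyl oxygen O8. C1 bears a methyl group, and C10 bears a benzene ring with a methyl ester group in the para position.

B: And the step as drawn?

A: It is `COC(=O)c1ccc([C:10]2=[C:1](C)[C:7](=[O:8])[C:6](=[O:3])[O:5]2)cc1>>COC(=O)c1ccc([C:10]([C:1](C)=[C:7]=[O:8])=[O:5])cc1.[C-:6]#[O+:3]`. The step drawn here, read from left to right, is a loss of carbon monoxide from a furan-2,3-dione to an alpha-oxoketene.

B: Which bonds go?

A: Two bonds break, O5-C6 and C6-C7, and C6 leaves with O3 as `[C-]#[O+]`. The ring opens. On the way to `COC(=O)c1ccc([C:10](=[O:5])[C:1](C)=[C:7]=[O:8])cc1`, O5-C10 rises to a double bond, C7-C1 rises to a double bond, and C1-C10 drops to a single bond, while C6-O3 rises to a triple bond in the departing carbon monoxide.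

B: Then several things are open. How high is the saddle point between those structures? From which point is the climb counted? What do other levels give on the same geometries? What does a continuum solvent do to the figure?

A: The level is ωB97M-V/def2-TZVP//B3LYP-D3(BJ)/def2-SVP in the gas phase and the energies are given in electronic energy, unless something else is named; a barrier is counted from the reactant at its lowest located minimum. The step has a barrier of 33.1 kcal/mol in electronic energy above the reactant at its lowest located minimum at ωB97M-V/def2-TZVP//B3LYP-D3(BJ)/def2-SVP in the gas phase.

B: The reactant is a single molecule here, with no partner to separate from. What does the count look like from the minimum at the reactant end of the path?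

A: Counted from there, the step has a barrier of 33.0 kcal/mol in electronic energy above the minimum at the reactant end of the path at ωB97M-V/def2-TZVP//B3LYP-D3(BJ)/def2-SVP in the gas phase.

B: Now keep the geometries and change the method. What comes out for the same saddle point?

A: The barrier in electronic energy above the reactant at its lowest located minimum in the gas phase, always with the saddle point and the minima on both sides as optimised at B3LYP-D3(BJ)/def2-SVP, comes to 35.6 kcal/mol at B3LYP-D3(BJ)/def2-SVP, 33.1 kcal/mol at M06-2X/6-311+G(d,p), 42.5 kcal/mol at PBE0-D3(BJ)/def2-SVP, 35.5 kcal/mol at ωB97X-D/def2-TZVP and 33.1 kcal/mol at ωB97M-V/def2-TZVP.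

B: Does the shift against the geometry's own level run one way?

A: Take them one at a time. Set against B3LYP-D3(BJ)/def2-SVP, M06-2X/6-311+G(d,p)//B3LYP-D3(BJ)/def2-SVP lowers the barrier, counted from the reactant at its lowest located minimum, by 2.5 kcal/mol, both in electronic energy in the gas phase. Next, set against B3LYP-D3(BJ)/def2-SVP, PBE0-D3(BJ)/def2-SVP//B3LYP-D3(BJ)/def2-SVP raises the barrier, counted from the reactant at its lowest located minimum, by 6.9 kcal/mol, both in electronic energy in the gas phase. Then, set against B3LYP-D3(BJ)/def2-SVP, ωB97X-D/def2-TZVP//B3LYP-D3(BJ)/def2-SVP moves the barrier, counted from the reactant at its lowest located minimum, by 0.1 kcal/mol, which counts as about the same, both in electronic energy in the gas phase.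

B: And with a continuum solvent around the molecule?

A: The calculation has two solvents, each with two models. With the first solvent, going from the gas phase to a conductor-like polarizable continuum model of toluene at B3LYP-D3(BJ)/def2-SVP, in electronic energy, raises the barrier, counted from the reactant at its lowest located minimum, by 1.5 kcal/mol. Changing the model, going from the gas phase to the SMD (solvation model based on density) continuum model of toluene at B3LYP-D3(BJ)/def2-SVP, in electronic energy, raises the barrier, counted from the reactant at its lowest located minimum, by 2.7 kcal/mol. With the second solvent, going from the gas phase to a conductor-like polarizable continuum model of acetonitrile at B3LYP-D3(BJ)/def2-SVP, in electronic energy, raises the barrier, counted from the reactant at its lowest located minimum, by 2.7 kcal/mol. Changing the model again, going from the gas phase to the SMD (solvation model based on density) continuum model of acetonitrile at B3LYP-D3(BJ)/def2-SVP, in electronic energy, raises the barrier, counted from the reactant at its lowest located minimum, by 4.1 kcal/mol.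

B: Where does the step lead?

A: The step has a reaction energy of 25.3 kcal/mol in electronic energy between the minima at the two ends of the path at B3LYP-D3(BJ)/def2-SVP in the gas phase. The path shows a reaction energy of 17.0 kcal/mol in electronic energy between the minima at the two ends of the path at ωB97M-V/def2-TZVP//B3LYP-D3(BJ)/def2-SVP in the gas phase.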